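`COc1ccc([C:6]#[N+:2][N-:3][C:8](OC)=[O:5])cc1`

The bonds to be made and broken at C6, N2, N3, C8 and O5 are read from the reaction as drawn: `COc1ccc([C:6]#[N+:2][N-:3][C:8](OC)=[O:5])cc1>>COc1ccc(-[c:6]2[o:5][c:8](OC)[n:3][n:2]2)cc1`. The step drawn here, read from left to right, is a ring closure of an N-acyl nitrile imine to a 1,3,4-oxadiazole. The ring closes through the carbonyl oxygen of the alkoxycarbonyl group on nitrogen, not through that group's alkoxy oxygen. On the left stands an open chain of five atoms running from C6 to O5: C6 is triple-bonded to N2, N2 is singly bonded to N3, N3 is singly bonded to C8, and C8 is double-bonded to O5. N2 carries a formal positive charge and N3 a formal negative charge, so the molecule as a whole is neutral. C6 bears a para-methoxyphenyl group as its one substituent. C8, with O5 and a methoxy group on it, is the carbonyl carbon of the methoxycarbonyl group on N3. N3 carries no hydrogen, and N2 has no partner beyond its two chain neighbours. On the right stands a neutral five-membered ring of C6, O5, C8, N3 and N2, with no formal charges, an isomer of the molecule on the left. C6-O5 is the one new bond, and it joins the two ends of the chain. No bond breaks. In a Kekulé drawing of the ring, C6-N2 drops from a triple to a double bond, N3-C8 rises to a double bond, and C8-O5 drops to a single bond. O5 has one partner on the left and two on the right, C8 and C6. Each reaction energy is taken between the reactant and the product, each at its lowest located minimum; electronic energies in the gas phase are used throughout; both levels are run on one set of geometries, from B3LYP-D3(BJ)/def2-SVP. This step's reaction energy reads -21.7 kcal/mol at B3LYP-D3(BJ)/def2-SVP and -20.3 kcal/mol at B3LYP-D3(BJ)/def2-TZVP: a shift of +1.4 kcal/mol. In this class, with 134 steps counted, the median shift is +0.9 kcal/mol, with eight of ten between +0.1 kcal/mol and +1.4 kcal/mol; among those counted, this step lies at the upper end of that span. As to a further step of the class, add 0.9 kcal/mol to its reaction energy at B3LYP-D3(BJ)/def2-SVP to estimate the one at B3LYP-D3(BJ)/def2-TZVP, with a margin of 0.8 kcal/mol, as far as that span reaches from the median; that margin is on the change of level alone. On this step: -21.7 kcal/mol plus 0.9 kcal/mol gives -20.8 kcal/mol; the value computed at B3LYP-D3(BJ)/def2-TZVP is -20.3 kcal/mol, a gap of 0.5 kcal/mol, inside the margin. This step's reaction energy is better taken from ωB97M-V/def2-TZVP, which on the same geometries gives -30.2 kcal/mol.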